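Start with the two molecules as drawn. The diene `[CH2:1]=[CH:5]/[CH:7]=[CH:6]/Cl` carries a chlorine atom on its end carbon C6, while the other end, C1, is a plain methylene group. Its partner `O=C1[CH:3]=[CH:2]C(=O)O1` is a five-membered cyclic anhydride, and each of its alkene carbons C2 and C3 sits next to a carbonyl group. C1-C3 forms and C6-C2 forms, so a new six-membered ring closes onto the anhydride ring in `O=C1OC(=O)[C@@H:3]2[CH2:1][CH:5]=[CH:7][C@@H:6](Cl)[C@H:2]12`. C5-C7 rises to a double bond while C1-C5, C6-C7 and C2-C3 drop to single bonds, and the reacting atoms make a ring of six atoms at the exo transition state.

The forecaster reasoned that the two carbonyl groups make the anhydride alkene a strong taker of electrons. It reasoned that the chlorine lone pairs let the diene give some electron density, so that the pairing should be good and the climb fairly easy. The forecaster argued that swapping two pi bonds for two sigma bonds should release a good deal of energy.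

A word on conventions comes next: unless something else is named, an energy here is an electronic energy at ωB97M-V/def2-TZVP on geometries from B3LYP-D3(BJ)/def2-SVP in the gas phase, and a barrier is counted from the separated molecules. For this saddle point the calculation finds a barrier in electronic energy above the separated molecules at ωB97M-V/def2-TZVP//B3LYP-D3(BJ)/def2-SVP in the gas phase that comes to 16.3 kcal/mol. On the height of the climb: the blind forecast of 17.5 kcal/mol for the barrier in electronic energy above the separated molecules at ωB97M-V/def2-TZVP//B3LYP-D3(BJ)/def2-SVP in the gas phase was 1.2 kcal/mol too high, which counts as a hit. The product side shows a reaction energy in electronic energy between the separate, relaxed molecules of the two sides at ωB97M-V/def2-TZVP//B3LYP-D3(BJ)/def2-SVP in the gas phase that comes to -45.2 kcal/mol. The blind forecast of -37.0 kcal/mol for the reaction energy in electronic energy between the separate, relaxed molecules of the two sides at ωB97M-V/def2-TZVP//B3LYP-D3(BJ)/def2-SVP in the gas phase was 8.2 kcal/mol too high.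

That first number is only one way to quote this barrier. As for vibrations, going from electronic energy to electronic energy with zero-point energy at B3LYP-D3(BJ)/def2-SVP in the gas phase raises the barrier, counted from the separated molecules, by 1.7 kcal/mol. Next, going from electronic energy to enthalpy at B3LYP-D3(BJ)/def2-SVP in the gas phase moves the barrier, counted from the separated molecules, by 0.9 kcal/mol, which counts as about the same. With the entropy term included, the same saddle point has a barrier in free energy (harmonic, 1 atm) above the separated molecules at ωB97M-V/def2-TZVP//B3LYP-D3(BJ)/def2-SVP in the gas phase that comes to 30.9 kcal/mol. The standard state of a free energy for dissolved species is a fixed reference concentration for every species, in place of the reference pressure used for a gas. On that footing the computed value is a barrier in free energy (harmonic, 1 M) above the separated molecules at ωB97M-V/def2-TZVP//B3LYP-D3(BJ)/def2-SVP in the gas phase that comes to 29.0 kcal/mol. Treating the softest vibrations differently leads to a barrier in free energy (low modes after Grimme, 1 M) above the separated molecules at ωB97M-V/def2-TZVP//B3LYP-D3(BJ)/def2-SVP in the gas phase that comes to 29.6 kcal/mol.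

The other choice is where to start counting. The two partners can form a complex, and from it the calculation has a barrier in electronic energy above the complex of the two partners at ωB97M-V/def2-TZVP//B3LYP-D3(BJ)/def2-SVP in the gas phase that comes to 19.2 kcal/mol.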